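Bonds to make and break in `C[C:5]([CH3:1])=[CH:9][C-:6](C)[N+:10]#[C:4]c1ccccc1>>C[C:5](=[CH2:1])/[CH:9]=[C:6](C)\[N:10]=[CH:4]\c1ccccc1`: H1-C4 has to form and H1-C1 has to break. The step drawn here, read from left to right, is a [1,6] shift of hydrogen from a methyl group, cis to the dipole on the far carbon of the vinyl group, to the nitrile carbon of a C-vinyl nitrile ylide, giving a 2-azatriene. The reactant is the nitrile ylide, drawn with a formal minus charge on C6 and a formal plus charge on N10, and with N10 triply bonded to C4. C4 carries a phenyl group and, in the ylide, no hydrogen. C6 carries a methyl group and is joined to C9, a carbon with one hydrogen. C9 is double-bonded to C5, and C5 holds two methyl groups, one of them built on C1, the carbon that bears H1. The product is drawn with no formal charges. C1 ends up as a methylene end, as C1-C5 rises to a double bond. C5-C9 drops to a single bond, and C9-C6 rises to a double bond. C4 bears the former H1 beside its phenyl group, and its bond to nitrogen is drawn double. Each barrier stands above the reactant at its lowest located minimum; the barriers told here are electronic energies, all at B3LYP-D3(BJ)/def2-SVP; the structures are the gas-phase ones throughout, and a solvent model is laid on them in single-point calculations. For this step the calculation gives a barrier of 10.4 kcal/mol in the gas phase and of 11.8 kcal/mol in a conductor-like polarizable continuum model of acetonitrile: the change of medium shifts the barrier by +1.4 kcal/mol. Among the steps counted for the class, 166 in all, a median shift of +1.2 kcal/mol is found, and a span of +0.8 kcal/mol to +1.5 kcal/mol for eight of ten; this step belongs to those counted and lies within that span. As for a further step of this class, the estimate of the barrier in the conductor-like model of acetonitrile is the value in the gas phase plus 1.2 kcal/mol, the margin being 0.4 kcal/mol, the farthest that the span runs from its median; that margin is on the change of medium alone. On the present step 10.4 kcal/mol plus 1.2 kcal/mol comes out at 11.6 kcal/mol, and the calculation in the conductor-like model of acetonitrile has 11.8 kcal/mol, and that leaves 0.2 kcal/mol, inside the margin; without the 1.2 kcal/mol of the rule the gap is 1.4 kcal/mol.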